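`CCC(=O)[C@H:8]([CH:4]=[CH2:5])[N+:6](C)(C)[O-:9]>>CCC(=O)/[CH:8]=[CH:4]/[CH2:5][O:9][N:6](C)C`

`CC(C)[C@H:8]([CH:4]=[CH2:5])[N+:6](C)(C)[O-:9]>>CC(C)/[CH:8]=[CH:4]/[CH2:5][O:9][N:6](C)C`

As drawn, from left to right, either reaction is a [2,3]-Meisenheimer rearrangement of an allylic amine oxide.

One group is swapped between the two structures: the group on C8 is propanoyl in the propanoyl member and isopropyl in the isopropyl member. That puts the varied group directly on a reacting atom. In the propanoyl member it is attached to C8 through its carbonyl carbon, which also carries an ethyl group and a doubly bonded oxygen. In the isopropyl member it is attached through a methine carbon bearing two methyl groups. The rest of each reactant is the same amine oxide framework. N6 has a formal positive charge and is bonded to two methyl groups, to C8 and to O9, which has a formal negative charge. C8 also has a hydrogen and is bonded to C4, and C4 is double-bonded to the terminal methylene carbon C5. The bond changes are the same in both reactions. C5-O9 forms and C8-N6 breaks. C4-C8 rises to a double bond and C5-C4 drops to a single bond. Each product is an open-chain molecule with no formal charges: O9 links C5 to N6, N6 keeps its two methyl groups, and the double bond between C4 and C8 is drawn trans, with the varied group on C8.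

The two barriers have the same kind of zero: the reactant at its lowest located minimum; each structure is optimised at B3LYP-D3(BJ)/def2-SVP, and the harmonic frequencies are computed on it at the same level; the level B3LYP-D3(BJ)/def2-SVP and the gas phase apply to every barrier here; a gap is called only where it is larger than 1.0 kcal/mol; 298.15 K and 1 atm, ideal gas, are the conditions of the free energies.

In electronic energy the barrier is 8.8 kcal/mol for the propanoyl member and 10.8 kcal/mol for the isopropyl member; between the two lies a gap of 2.0 kcal/mol, the propanoyl member being the lower.

In free energy one finds a barrier of 6.8 kcal/mol for the propanoyl member and of 9.6 kcal/mol for the isopropyl member: the propanoyl member has the lower barrier, by 2.8 kcal/mol.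

The change from electronic energy to free energy moves the propanoyl member's barrier by -2.0 kcal/mol and the isopropyl member's by -1.2 kcal/mol; with its sign, as the isopropyl member's barrier less the propanoyl member's, the gap reads +2.0 kcal/mol and then +2.8 kcal/mol: a move of 0.8 kcal/mol.

Over 128 counted pairs, made of 81 reactions of this class, the same change of the kind of energy moves a barrier by 1.2 kcal/mol in the median and a pair's gap by 0.5 kcal/mol, sizes without sign; eight of ten gaps move by 0.9 kcal/mol or less; of the 64 pairs with a called gap in electronic energy the order is the same in free energy for 54, the other way round for none and too close to call for 10; this pair is one of those counted.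

For a further pair of this class, carry the gap over from electronic energy to free energy unchanged and allow 0.9 kcal/mol, which covers eight cases of ten; against a gap's 0.5 kcal/mol, a barrier's own median move is 1.2 kcal/mol: twice as much or more; none of these numbers says how accurate the harmonic treatment is.

With 0.8 kcal/mol, the move of this pair's gap lies within the allowance of 0.9 kcal/mol; the order of the two holds, with the propanoyl member the lower in electronic energy as in free energy.

How often such an estimate holds was counted on some computed cases of the class; for further cases it may hold less often.

With the geometries unchanged, a better level, ωB97M-V/def2-TZVP, gives electronic barriers of 18.3 kcal/mol for the propanoyl member and 20.1 kcal/mol for the isopropyl member.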